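Start at the reactant end, with two separate molecules and every bond still as drawn. One molecule is `CC(C)C[C:8]#[N+:5][CH2-:7]`. Read it from the left: a branched alkyl chain ends in a methylene group, and that group is bonded to C8. C8 carries a triple bond to N5, N5 carries the formal plus charge, and N5 is also bonded to C7. C7 is a methylene end with the formal minus charge, and N5 is its only neighbour apart from its two hydrogens. The other molecule is `CCC[C:4]#[N:3]`: a propyl chain on C4, with C4 and N3 making up the cyano group. Both molecules are open chains here; neither holds a ring.

The whole change is drawn as `CC(C)C[C:8]#[N+:5][CH2-:7].CCC[C:4]#[N:3]>>CCC[C:4]1=[N:3][CH2:7][N:5]=[C:8]1CC(C)C`. The step drawn here, read from left to right, is a 1,3-dipolar cycloaddition of a nitrile ylide to a cyano group. Two bonds form, C8-C4 and C7-N3, so the two molecules end up tied to each other at two places. C4-N3 and C8-N5 are each drawn triple on the left and double on the right. On both sides N5 stays bonded to C7 and N3 stays bonded to C4, so each molecule goes into the ring as a connected unit. The drawn product carries a five-membered ring, with the propyl chain and the branched chain on neighbouring ring carbons, and the formal charges of the left side are gone.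

That much any chemist reads off the structures. Energies and distances have to come from the calculation. Here, unless something else is named, an energy here is an electronic energy at B3LYP-D3(BJ)/def2-SVP in the gas phase and a barrier is counted from the complex of the two partners. For the bonds, by bond order is meant the Wiberg bond order in the IAO basis, by charge the IAO charge.

On the climb, keep an eye on C8-C4 and C7-N3: 26% of the way along the stretch of the path in which the bonds change, the electronic energy at B3LYP-D3(BJ)/def2-SVP in the gas phase lies 11.6 kcal/mol above the complex of the two partners; C8-C4 measures 2.39 Å (bond order 0.16), C7-N3 measures 2.61 Å (0.11). Where does the transition state lie? The transition state is reached at 40% of the stretch of the path in which the bonds change. How high is that saddle point? The calculation gives a 13.0 kcal/mol barrier at B3LYP-D3(BJ)/def2-SVP in the gas phase, in electronic energy, above the complex of the two partners. Beside it stands a 14.4 kcal/mol barrier at ωB97M-V/def2-TZVP//B3LYP-D3(BJ)/def2-SVP in the gas phase, in electronic energy, above the complex of the two partners. How far have the two forming bonds come at that point? The two forming bonds have made 24% of their change in bond order at the transition state, on average: by that measure (under 40% early, over 60% late) it is early; where it lies on the way, in per cent of the stretch, is another measure. The path runs in one stage.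

Turn once more to C8-C4 and C7-N3: 99% of the way along the stretch of the path in which the bonds change, the electronic energy at B3LYP-D3(BJ)/def2-SVP in the gas phase lies 41.9 kcal/mol below the complex of the two partners; C8-C4 measures 1.61 Å (bond order 0.97), C7-N3 measures 1.52 Å (0.98). At 99% of that stretch the path is not yet at its end: the energy there lies 12.5 kcal/mol above the minimum at the product end of the path. The whole step comes to a -54.4 kcal/mol reaction energy at B3LYP-D3(BJ)/def2-SVP in the gas phase, in electronic energy, between the minima at the two ends of the path.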